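In `O=C(C(F)(F)F)[C:6]1=[CH:13][CH2:10][CH2:8][CH:1]=[CH:11]1.[CH2:4]=[CH2:5]>>O=C(C(F)(F)F)[c:6]1[cH:13][cH:10][cH:8][cH:1][cH:11]1.[CH3:4][CH3:5]`, the bonds that have to be made are H10-C4 and H8-C5, and the bonds that have to be broken are H10-C10 and C8-H8. As drawn, from left to right, this step is a transfer of two hydrogens from a dihydroarene to an alkene, drawn as one step. The dihydroarene, `O=C([C:6]1=[CH:13][CH2:10][CH2:8][CH:1]=[CH:11]1)C(F)(F)F`, is a six-membered carbon ring with a trifluoroacetyl group on one carbon of its conjugated diene. The alkene, `[CH2:4]=[CH2:5]`, is ethene. On the product side stand the ketone `O=C([c:6]1[cH:13][cH:10][cH:8][cH:1][cH:11]1)C(F)(F)F`, a trifluoroacetyl group on a benzene ring, and ethane, `[CH3:4][CH3:5]`. C10 and C8 are neighbouring ring carbons, and each bears one further hydrogen besides the one that departs. C10 is bonded to C13 and C8 to C1, the two ends of the diene, while C6, which carries the trifluoroacetyl group, is an inner diene carbon. H10 passes from C10 to C4, and H8 passes from C8 to C5, so each ethene carbon receives one hydrogen. C4-C5 drops to a single bond. C10-C8, C10-C13 and C8-C1 gain double-bond character, and C6-C13 and C1-C11, drawn double in the dihydroarene, become bonds of the benzene ring. Reaction energies are differences between the separate, relaxed molecules of the two sides; only the level of the energy changes: the geometries are those of B3LYP-D3(BJ)/def2-SVP; the comparison is of electronic energies in the gas phase. The reaction energy of this step is -39.6 kcal/mol at M06-2X/def2-TZVP, -38.8 kcal/mol at ωB97M-V/def2-TZVP: a shift of +0.8 kcal/mol. In this class, with 42 steps counted, the median shift is +0.6 kcal/mol and eight of ten fall between +0.4 kcal/mol and +0.8 kcal/mol; this step, one of those counted, lies at the upper end of that span. For a further step of this class, its reaction energy at M06-2X/def2-TZVP plus 0.6 kcal/mol stands for the one at ωB97M-V/def2-TZVP, usually to within 0.2 kcal/mol (how far the span above reaches from its median); the margin is on the shift between the two levels alone, not on how accurate either level is. On this step: -39.6 kcal/mol plus 0.6 kcal/mol gives -39.0 kcal/mol; the value computed at ωB97M-V/def2-TZVP is -38.8 kcal/mol, 0.2 kcal/mol away, inside the margin.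

How often such an estimate holds was counted on some computed cases of the class; for further cases it may hold less often.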